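The forecaster pictured `Cc1cc(Br)c[n:2][c:9]1[N:3]=[N+:8]=[N-:6]>>Cc1cc(Br)c[n:2]2[c:9]1[n:3][n:8][n:6]2` as an azide that simply bends until its terminal nitrogen N6 swings toward the ring nitrogen N2. The step drawn here, read from left to right, is an azide-tetrazole ring closure.

What can be read from the drawing alone? N2 sits in a six-membered ring beside C9, and C9 carries the chain N3, N8, N6. The ring also bears a methyl group on the carbon next to C9 and a bromine further round. As drawn, N8 carries a positive formal charge and N6 a negative one, and the product shows neither. N2-N6 forms, and no bond breaks. The product keeps the six-membered ring and has a five-membered ring fused onto it.

What could be said of the height from these structures? The forecaster reasoned that the methyl group should slightly raise the nucleophilicity of N2. It reasoned that the bromine should lower the electron density at N2 by induction. The forecaster concluded that these two effects would roughly cancel and that the barrier should sit close to that of the unsubstituted parent closure. The forecaster mistook anti for the azide's favoured orientation, which in this molecule is syn to N2, and so reasoned that the azide would have to rotate from the anti orientation into the syn one and then bend.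

And the saddle point? The forecaster argued that a stabilised product ring should bring the saddle point before the new bond is complete. It expected the distance there to stay clearly beyond the final single-bond value. It judged that the ring geometry should otherwise stay close to that of the reactant. The forecaster concluded that the transition state would be central.

An energy needs a convention before it can be weighed: unless something else is named, an energy here is an electronic energy at ωB97M-V/def2-TZVP on geometries from B3LYP-D3(BJ)/def2-SVP in the gas phase and a barrier is counted from the reactant at its lowest located minimum. How much can a continuum around the molecule move the climb? At B3LYP-D3(BJ)/def2-SVP, in electronic energy, a conductor-like polarizable continuum model of acetonitrile in place of the gas phase moves the barrier, counted from the reactant at its lowest located minimum, by 1.0 kcal/mol: the two values count as about the same. At B3LYP-D3(BJ)/def2-SVP, in electronic energy, the SMD (solvation model based on density) continuum model of acetonitrile in place of the gas phase lowers the barrier, counted from the reactant at its lowest located minimum, by 1.7 kcal/mol.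

With that asked, what is the height itself? Keeping the structures of the saddle point and of the minima on both sides as B3LYP-D3(BJ)/def2-SVP gave them, the barrier in electronic energy above the reactant at its lowest located minimum in the gas phase is 20.7 kcal/mol at B3LYP-D3(BJ)/def2-SVP, 21.4 kcal/mol at M06-2X/6-31G(d), 20.9 kcal/mol at PBE0-D3(BJ)/def2-SVP, 22.0 kcal/mol at ωB97X-D/def2-SVP and 20.1 kcal/mol at ωB97M-V/def2-TZVP. The blind forecast of 22.0 kcal/mol for the barrier in electronic energy above the reactant at its lowest located minimum at ωB97M-V/def2-TZVP//B3LYP-D3(BJ)/def2-SVP in the gas phase lies 1.9 kcal/mol over the calculated value and counts as a hit.

What separates the two ends of the step? The energy balance comes out as a reaction energy of -4.0 kcal/mol at ωB97M-V/def2-TZVP//B3LYP-D3(BJ)/def2-SVP in the gas phase, in electronic energy, between the reactant and the product, each at its lowest located minimum. Is anything waiting between those ends, a resting point on the way? The path has a single stage.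

Attention can now go to the geometry of the saddle point, and a distance there needs its end value for comparison. The closed ring has an N2-N6 distance of 1.35 Å at the product end of the path. The transition state has an N2-N6 distance of 1.97 Å at the transition state. The forecast of 1.95 Å for N2-N6 is 0.02 Å shorter than the calculated value and counts as a hit.

A distance alone leaves open how much bonding exists at that point, so a second measure has to come in. For that, charges are IAO charges and bond orders are Wiberg bond orders in the IAO basis, at B3LYP-D3(BJ)/def2-SVP.

What has happened to the two atoms being joined? The calculation has N2 with a charge of -0.30 e at the reactant end of the path, and the saddle point brings N2 with a charge of -0.17 e at the transition state. Its partner starts with N6 with a charge of -0.13 e at the reactant end of the path and arrives at N6 with a charge of -0.07 e at the transition state.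

How far have the changing bonds come? The optimised saddle point shows N2-N6 with a bond order of 0.46, with C9-N3 with a bond order of 1.18 and N8-N6 with a bond order of 2.09. N2-N6 has made 37% of its change in bond order.

Where, then, does the saddle point stand on the path? The blind forecast that the transition state would be central does not hold: the saddle point is early.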